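The methyl ester stays whole. The ether oxygen still joins the two aromatic parts. The benzimidazole keeps its ethyl urea arm on the carbon between its ring nitrogens. Both phosphorus atoms stay on palladium, each with its two methyl groups, and their chain of methylene groups still ties them together. I can set all of that aside and look at the centre of the complex. Here is the step: `[Pd+:6]<-1(<-[P:4](CCC[P:2]1(C)C)(C)C)[C@@H:1](C(=O)OC)[CH2:5]c1c(Oc2ccc3c(c2)[nH]c(NC(NCC)=O)n3)cccc1>>[PdH+:6]<-1<-2(<-[CH:1](C(OC)=O)=[CH:5]1c1c(cccc1)Oc1cc3[nH]c(nc3cc1)NC(NCC)=O)<-[P:2](C)(CCC[P:4]2(C)C)C`. The drawing shows a beta-hydride elimination at cationic palladium. What sits on the metal? The ligands on Pd6 at the start include bis(dimethylphosphino)propane. I also see C1 on Pd6, and C1 carries the ester. A neural network potential named OrbMol v2 yielded coordinates and energies. Now I follow the atoms that move. C5 carries H5 and a benzene ring, and the ether oxygen sits on the neighbouring carbon of that ring. As drawn, Pd6-H5 forms, and C5-H5 breaks; C5 joins Pd6 as part of the bound alkene.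

The drawing leaves me with some questions. Does anything hold H5 before it leaves C5? The drawing leaves it out, but at the start H5 and C5 are already held by Pd6, an agostic contact. Where do the groups lie around the metal? On Pd6, C1 lies opposite P2 at the start and the former H5 opposite P4 at the end; forms with the ligands rearranged were left out. How does the alkene come out? The bound alkene ends with its two groups on opposite sides of the double bond. What charge am I dealing with? The whole holds a single positive charge, and no counterion was included.

Now I walk through the shape, and I begin with the hydrogen. C5-H5 goes from 1.20 Å before the step to 1.72 Å in the transition state. Pd6-H5 is 1.59 Å at the transition state and 1.57 Å after the step. Next I check the two carbons on the metal. Before the step Pd6-C5 is 2.33 Å, at the saddle point 2.30 Å. Pd6-C1 comes to 2.17 Å in the transition structure, against 2.06 Å before the step and 2.28 Å after the step. The bond between those carbons comes next. C1-C5 passes from 1.49 Å before the step to 1.41 Å at the transition state and to 1.37 Å after the step. I finish the shape with the phosphorus atoms. Pd6-P4 passes from 2.26 Å before the step to 2.33 Å in the transition structure and to 2.37 Å after the step. Pd6-P2 goes from 2.33 Å before the step to 2.28 Å in the transition structure and to 2.24 Å after the step.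

OrbMol v2 approximates ωB97M-V/def2-TZVPD, and a small network taught at that level on similar steps corrected the electronic energies. Now I take the energies. The scale is gas-phase electronic energy, from the starting form. The forward climb is a 4.3 kcal/mol barrier. A single initial conformer stands behind the barrier. I then read the end of the step. The second minimum sits 2.6 kcal/mol above the first. I keep two last notes beside these energies. One barrier of the step, forward or back, lies near the method's error. Zero-point energy is missing from the electronic energies, while a hydrogen moves in this step.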